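`CC(=O)N(C)[C@@H:7]1[CH2:8][C@H:3]2[CH:10]=[CH:6][C@@H:2]1[CH:5]=[CH:1]2`

C3-C8 and C2-C7 are the bonds at stake in the step `CC(=O)N(C)[C@@H:7]1[CH2:8][C@H:3]2[CH:10]=[CH:6][C@@H:2]1[CH:5]=[CH:1]2>>CC(=O)N(C)[CH:7]=[CH2:8].[cH:3]1[cH:10][cH:6][cH:2][cH:5][cH:1]1`.

As drawn, from left to right, this step is a retro-Diels-Alder loss of an alkene from a bicyclooctadiene to an arene.

The reactant `CC(=O)N(C)[C@@H:7]1[CH2:8][C@H:3]2[CH:10]=[CH:6][C@@H:2]1[CH:5]=[CH:1]2` is a bicyclic diene with C2 and C3 as its two bridgeheads. Three two-carbon bridges span them: C10 and C6, C5 and C1, both pairs drawn with a double bond, and the saturated pair C7 and C8. The nitrogen of an acetamide group, which also carries a methyl group, sits on C7, and C7 bears one hydrogen. C2-C7 thus ends at the substituted carbon, and C3-C8 ends at a methylene carbon. C2 and C3 bear one hydrogen each. C3-C8 breaks and C2-C7 breaks, and the saturated bridge leaves as `[CH2:8]=[CH:7]N(C)C(C)=O`, an acetamide whose nitrogen carries a methyl group and a vinyl group. In this product C7-C8 rises to a double bond. The other six carbons, C3, C10, C6, C2, C5 and C1, make up the ring of benzene, `[cH:3]1[cH:10][cH:6][cH:2][cH:5][cH:1]1`. C3-C10, C3-C1, C6-C2 and C2-C5, drawn single in the reactant, gain double-bond character in that ring, and C10-C6 and C5-C1, drawn double in the reactant, stand in it as arene ring bonds. C2, C3 and C7 are stereocentres as drawn; the two products carry none.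

Each reaction energy is the difference between the separate, relaxed molecules of the two sides: what the product side has, less what the reactant side has; the geometries, the harmonic frequencies and the energies all come from one level, B3LYP-D3(BJ)/def2-SVP in the gas phase; in this class one molecule becomes two.

A correction of -3.3 kcal/mol leads from this step's reaction energy of -12.2 kcal/mol in electronic energy to -15.5 kcal/mol with zero-point energy.

Zero-point energy is what vibrations hold even at absolute zero; one molecule ends as two, so some vibrations have turned into free motion, and the product side holds less zero-point energy.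

Leaving the class aside and counting all 8,144 computed steps in which one molecule becomes two, none larger than 24 non-hydrogen atoms, around a median of -3.8 kcal/mol, four in five of the corrections lie from -5.0 kcal/mol to -2.4 kcal/mol; a step of an unknown class can go by this: take 3.8 kcal/mol off its electronic reaction energy, give or take 1.4 kcal/mol.

In this one class 149 steps are counted: median correction -4.4 kcal/mol, four fifths of them between -4.9 kcal/mol and -3.6 kcal/mol; this step's own correction lies over that range.

The finer rule puts the reaction energy with zero-point energy of a further step of the class at its electronic reaction energy less 4.4 kcal/mol, margin 0.8 kcal/mol (how far that range reaches from its median); the two margins come from how far the corrections scatter; the error of the level itself is in neither.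

This step by the coarser rule: -16.0 kcal/mol, against -15.5 kcal/mol from the calculation, a gap of 0.5 kcal/mol, inside that rule's margin of 1.4 kcal/mol.

With the class's median instead, -12.2 kcal/mol less 4.4 kcal/mol makes -16.6 kcal/mol, 1.1 kcal/mol away from the computed -15.5 kcal/mol, outside the class's margin of 0.8 kcal/mol; here the coarser rule comes nearer.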